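We start at the reactant end of the path, with two molecules side by side on the board. On the left stands `O=[C:4]=[CH:3]Br`. Its carbon C4 has a double bond to an oxygen and a second double bond to C3, and C3 carries a bromine and one hydrogen. On the right stands the aldehyde `CC(C)(C)C[CH:1]=[O:9]`. Here C1 has a double bond to O9, and it also carries one hydrogen and a methylene group that leads on to a tert-butyl group.

Now we draw the product end, `CC(C)(C)C[C@@H:1]1[C@@H:3](Br)[C:4](=O)[O:9]1`. This molecule holds a four-membered ring. Going round it, we meet C1, C3, C4 and O9, and then C1 again. Each molecule on the left of the arrow brings two ring atoms: C3 and C4 from one, C1 and O9 from the other. Two bonds form, C3-C1 and C4-O9. C3-C4 drops to a single bond, and C1-O9 drops to a single bond. C4 keeps its outer oxygen as a carbonyl group, and C3 keeps its bromine.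

That leaves several questions for the board. Where on the path does the transition state lie? How high is it? Do C3-C1 and C4-O9 change together or one after the other? And does anything interrupt the way to the ring?

We need two conventions for the numbers. To begin with the energies, unless something else is named, an energy here is an electronic energy at B3LYP-D3(BJ)/def2-SVP in the gas phase, and a barrier is counted from the complex of the two partners. As for the bonds, bond orders are Wiberg bond orders in the IAO basis.

We put our finger near the reactant end of the path and look at the distance between C3 and C1 and the distance between C4 and O9. 1% into the stretch of the path in which the bonds change, the electronic energy at B3LYP-D3(BJ)/def2-SVP in the gas phase stands at 12.4 kcal/mol above the complex of the two partners; C3-C1 is 2.70 Å long (bond order 0.04), C4-O9 is 2.18 Å long (0.12).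

Next we move our finger to the top of the climb. Where exactly is that? The transition state comes at 27% of the stretch of the path in which the bonds change. We look at the same two pairs of atoms there. 27% into the stretch of the path in which the bonds change, the electronic energy at B3LYP-D3(BJ)/def2-SVP in the gas phase stands at 20.2 kcal/mol above the complex of the two partners; C3-C1 is 2.44 Å long (bond order 0.27), C4-O9 is 1.66 Å long (0.55).

How high is this saddle point? The calculation assigns it a barrier of 20.2 kcal/mol in electronic energy above the complex of the two partners at B3LYP-D3(BJ)/def2-SVP in the gas phase. Right beside that we write a barrier of 23.1 kcal/mol in electronic energy above the complex of the two partners at ωB97M-V/def2-TZVP//B3LYP-D3(BJ)/def2-SVP in the gas phase.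

What kind of transition state do we have on the board? Judged by how far the bond changes have come, the transition state is early.

Now we turn to the two new bonds and ask about each on its own. C3-C1 is half changed at 40% of the stretch of the path in which the bonds change. Turning to the other new bond, C4-O9 is half changed at 27% of that stretch.

We walk on to the product end, where the four-membered ring is drawn, and look at the same two pairs of atoms once more. 99% into the stretch of the path in which the bonds change, the electronic energy at B3LYP-D3(BJ)/def2-SVP in the gas phase stands at 10.2 kcal/mol below the complex of the two partners; C3-C1 is 1.65 Å long (bond order 0.93), C4-O9 is 1.37 Å long (1.00).

One question remains on the board: does the way from the two molecules to the ring have a stop in it? In the calculation, the path runs in one stage.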